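`COC(=O)[N:6]=[N+:3]=[N-:1].C[CH:2]=[CH2:8]>>COC(=O)[N:6]1[N:3]=[N:1][C@H:2](C)[CH2:8]1`

`COC(=O)[N:6]=[N+:3]=[N-:1].CN(C)C(=O)[CH:2]=[CH2:8]>>COC(=O)[N:6]1[N:3]=[N:1][C@H:2](C(=O)N(C)C)[CH2:8]1`

Each of the two reactions drawn here, read from left to right, is a 1,3-dipolar cycloaddition of an azide to an alkene.

Both reactions start from the same azide, a chain of three nitrogens, N6, N3 and N1, with a methoxycarbonyl group on N6. The azide is drawn with a formal positive charge on N3 and a formal negative charge on N1. Its partner in each case is a terminal alkene, whose double bond joins the methylene end C8 to the substituted carbon C2. In both reactions two new bonds form, N6-C8 and N1-C2. N6-N3 drops to a single bond, and C8-C2 drops to a single bond; no atom loses its connection to a neighbour. The one group that is changed stands on C2. In the methyl member the alkene is propene, with a methyl group on C2. In the dimethylcarbamoyl member C2 carries a carbonyl carbon, which bears the carbonyl oxygen and a dimethylamino group. C2 gains a bond, N1-C2, so the changed group sits directly on a reacting atom. Each product is a neutral five-membered ring of N6, N3, N1, C2 and C8, with a double bond between N3 and N1, the methoxycarbonyl group on N6 and the varied group on C2, a stereocentre as drawn.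

The energies in both media rest on the geometries optimised in the gas phase; at 1.0 kcal/mol or less a gap counts as too close to call; the zero of both barriers is the separated molecules; electronic energy and the level B3LYP-D3(BJ)/def2-SVP apply to every barrier here. The barriers in the gas phase are 13.9 kcal/mol for the methyl member and 9.5 kcal/mol for the dimethylcarbamoyl member; the dimethylcarbamoyl member's is the lower by 4.4 kcal/mol. The methyl member comes to a barrier of 14.5 kcal/mol in a conductor-like polarizable continuum model of acetonitrile, the dimethylcarbamoyl member to one of 11.4 kcal/mol; between the two lies a gap of 3.1 kcal/mol, the dimethylcarbamoyl member being the lower. The change from the gas phase to the conductor-like model of acetonitrile moves the methyl member's barrier by +0.6 kcal/mol and the dimethylcarbamoyl member's by +1.9 kcal/mol; taken as the dimethylcarbamoyl member's barrier less the methyl member's, the gap is -4.4 kcal/mol in the gas phase and -3.1 kcal/mol in the conductor-like model of acetonitrile, a move of 1.3 kcal/mol. Taking the counted pairs of the class together, 837 pairs of 758 reactions, the sizes of the moves have these medians: 1.4 kcal/mol for a barrier, 0.5 kcal/mol for a gap; for eight of ten gaps the move is 1.1 kcal/mol or less; where the gap is called in the gas phase, in 487 pairs, the order holds in the conductor-like model of acetonitrile in 389, turns in none and is too close to call in 98; this pair is one of those counted. Turning to a further pair of the class, the gap in the conductor-like model of acetonitrile is usually found within 1.1 kcal/mol of the gap in the gas phase; a barrier by itself moves by 1.4 kcal/mol in the median, at least twice as far as a gap (0.5 kcal/mol); these numbers are on the change of medium alone, not on how true the continuum model is. This pair's own move of the gap, 1.3 kcal/mol, lies beyond the 1.1 kcal/mol that covers eight cases of ten; the dimethylcarbamoyl member has the lower barrier in the gas phase and in the conductor-like model of acetonitrile alike: the order holds.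

How often such an estimate holds was counted on some computed cases of the class; for further cases it may hold less often.

With the geometries unchanged, a better level, ωB97M-V/def2-TZVP, gives gas-phase barriers of 21.1 kcal/mol for the methyl member and 16.5 kcal/mol for the dimethylcarbamoyl member.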